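Which bonds have to be made and broken in `CO/[CH:4]=[CH:8]\[CH:6]=[CH2:7].N#C[C:1]#[CH:5]>>CO[C@@H:4]1[CH:8]=[CH:6][CH2:7][CH:5]=[C:1]1C#N`? The step drawn here, read from left to right, is a Diels-Alder reaction with an alkyne as the dienophile. The two bonds to make are C7-C5 and C4-C1, both between carbons, one at each end of the diene. No bond breaks outright, and the other four changes are changes of bond order. The diene is a chain of four carbons, C4, C8, C6 and C7, with double bonds drawn at C8-C4 and C7-C6 and a single bond at C6-C8. Its two ends differ. C7 is a plain methylene end, carrying two hydrogens and nothing else. C4 carries one hydrogen and a methoxy group, attached through oxygen. The alkyne has two carbons, C1 and C5, joined by the triple bond. C5 carries one hydrogen and C1 carries a cyano group, which makes the two ends of the alkyne different as well. The drawing pairs these ends in one particular way: the methylene end C7 joins the hydrogen-bearing C5, and the methoxy-bearing C4 joins the cyano-bearing C1. In the same step, C6-C8 rises to a double bond, while C7-C6 and C8-C4 each drops to a single bond. C5-C1, the triple bond of the alkyne, is drawn as a double bond in the product. The product has a new six-membered carbon ring, closed by C7-C5 and C4-C1. The methoxy group and the cyano group now stand on neighbouring ring atoms, C4 and C1, and C4 is a stereocentre, drawn as one configuration. Geometries from B3LYP-D3(BJ)/def2-SVP; on them electronic energies in the gas phase, barriers from the separated molecules. The barrier of this step: 18.5 kcal/mol at M06-2X/def2-TZVP; 19.5 kcal/mol at ωB97M-V/def2-TZVP; the move, +1.0 kcal/mol. Its class, 78 steps computed alike, has a median of +0.1 kcal/mol for that change, with eight of ten from -0.5 kcal/mol to +0.7 kcal/mol: this step lies over the upper end of that span. Between M06-2X/def2-TZVP and ωB97M-V/def2-TZVP the class's median move is small, +0.1 kcal/mol: on a next step of this class computed alike it is the allowance that counts: 0.6 kcal/mol around the barrier at M06-2X/def2-TZVP with the median added, as in eight of ten or more of these steps. On this step itself 18.5 kcal/mol with the median added gives 18.6 kcal/mol, 0.9 kcal/mol from the 19.5 kcal/mol at ωB97M-V/def2-TZVP: outside that allowance.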